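`C[BH-:9](C)/[O+:1]=[CH:2]/CC1CCCC1`

H9-C2 has to be made and B9-H9 has to be broken, and this is the step that holds them: `C[BH-:9](C)/[O+:1]=[CH:2]/CC1CCCC1>>C[B:9](C)[O:1][CH2:2]CC1CCCC1`. As drawn, from left to right, this step is a hydride shift from boron to carbon in the Lewis adduct of a borane and a carbonyl compound.

So what do you have on the left? Start at boron. B9 carries two methyl groups and H9, and its fourth bond goes to O1. With those four bonds, the drawing gives B9 a formal negative charge. O1 has a double bond to C2 and a single bond to B9, and the drawing gives it a formal positive charge. The two charges stand on neighbouring atoms, and the species as a whole is neutral.

What sits on C2? One hydrogen and a methylene group, and that methylene group leads on to a cyclopentane ring. The carbonyl compound is therefore an aldehyde, and the borane in the adduct is dimethylborane. The ring has five carbon atoms and no further substituent. Between C2 and the ring stands that one methylene group.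

Now, what has to happen? H9-C2 forms, a new bond between the carbonyl carbon and the hydrogen held by boron. B9-H9 breaks. C2-O1 drops to a single bond. B9-O1 is drawn as a single bond on both sides. Notice the path that H9 has to cover: B9 and C2 are both bonded to O1, and H9 goes from one of these neighbours of O1 to the other.

And what do you have on the right? B9 has three bonds, to its two methyl groups and to O1, and no formal charge. O1 has two single bonds, one to B9 and one to C2, and no formal charge either. C2 is now a saturated carbon: it bears two hydrogens, one of them the former H9, along with O1 and the methylene group. The methyl groups, the methylene group and the ring stand as drawn on both sides. One molecule goes in and one molecule comes out.

How far along its path has this step come at its saddle point, and where does that place it among its like?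

At B3LYP-D3(BJ)/def2-SVP in the gas phase: electronic energies, counted from the minimum at the reactant end of the path; a bond's progress is the share made of its change in Wiberg bond order between the path's two ends. The barrier comes to 11.3 kcal/mol, the reaction energy to -45.5 kcal/mol. The saddle point in numbers: H9-C2 1.93 Å (bond order 0.10) and B9-H9 1.26 Å (bond order 0.80). 13%: so far, on the mean, the two forming and breaking bonds have come at the saddle point; over 85 steps of the class, computed alike, the median is 10%, and the middle eight tenths run from 4% to 14%: this step lies at the upper edge of that span, within a point of its end. Up to a reaction energy of -37.5 kcal/mol, their median, these steps make up the more downhill half, with saddle points at a median of 12%; the other half at 10%: 2 points apart, the more downhill half the further along, but step by step the tie is weak (a correlation of -0.16 between reaction energy and progress; short of -0.50): in this class the two halves do not part clearly; this step is of the more downhill half. Three classes, computed alike and ordered by their median reaction energies, each with that median and, behind it, the median of how far the bonds have come at its saddle points: this step's own class, 85 steps: -37.5 kcal/mol, 10%; 111 steps of the kind a Chapman rearrangement: -18.7 kcal/mol, 46%; 528 steps of the kind a [1,5]-sigmatropic hydrogen shift: -3.2 kcal/mol, 49%. Eight of ten or more of the steps of this step's class keep within 6 points of its median; allow for as much on a next step of the class.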